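`[c:3]1([cH:6]cc(n[c:1]1[F:5])N)-[c:10]1[c:9]2c([nH][cH:2]1)cc(-c1ccc(cc1)N1CCC(CC1)N)c[cH:4]2`

The bond C10-C3 is the part that moves. Here is the whole molecule: `[c:3]1([cH:6]cc(n[c:1]1[F:5])N)-[c:10]1[c:9]2c([nH][cH:2]1)cc(-c1ccc(cc1)N1CCC(CC1)N)c[cH:4]2`. The source of both energies and geometries is OrbMol v2 (a neural network potential). C3 belongs to a pyridine ring, and that ring carries an amino group on the carbon bonded to its ring nitrogen. C10 belongs to the five-membered ring of an indole. The benzene ring of that indole carries a phenylene group. The phenylene holds a piperidine through the piperidine nitrogen, and an amino group sits on the opposite carbon of that ring. This long tail lies far from C10-C3, and I set it aside. Start and end are drawn alike, and no bond forms or breaks. I follow one turn and nothing else. The motion is a biaryl-type turn through the plane. I picture the pyridine held still while the indole swings around C10-C3. Now I pick out the atoms that flank the bond. Next to the axis, C1 bears a fluorine, C6 bears a hydrogen, C9 belongs to a fused ring and C2 bears a hydrogen. In the flat form C9 lines up with C6, and C2 with C1. C9 has a partner of its own to watch: H4, on the benzene carbon bonded to C9. A second flat form, C9 beside C1, was left out. The drawing leaves several things open. How far from one plane do the rings sit at the start? Does the bond C10-C3 stretch during the turn? Does the angle at the bond open up? Which atoms come nearest at the top? How tall is the barrier, and does either end lie lower? I take the shape first. The twist of one ring against the other is about 35° in the starting form, 0° at the top of the barrier and about 35° in the final form. The torsion C9-C10-C3-C1 is 180° at the top of the barrier. The angle C9-C10-C3 moves from 126° in the starting form to 129° at the top of the barrier and to 126° in the final form. C10-C3 keeps the value 1.47 Å from start to end. At the top of the barrier, where C9 meets C6, H4···H6 is down to 1.84 Å. On the edge where C2 faces C1, the closest contact at the top of the barrier is H2···F5 at 2.17 Å. That settles the geometry at the three points. The potential mimics ωB97M-V in def2-TZVPD. Now I turn to the energies. Barriers start from the starting form, as gas-phase electronic energy, except where stated. The turn costs a barrier of 2.0 kcal/mol in electronic energy and a free energy barrier of 2.7 kcal/mol at 298 K (Grimme's treatment of low modes). One starting conformer stands behind the barrier. Last, I set the two ends against each other. End minus start is 0.1 kcal/mol in electronic energy, too little to call one the lower. In free energy at 298 K the end lies at 0.0 kcal/mol against the start.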